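`C[N+:4](C)([CH2-:7])[CH2:6][CH:3](C)C`

Which groups sit on the reacting atoms? N4 carries two methyl groups and a formal positive charge, C7 is a methylene end with a formal negative charge, C6 is a methylene link, and C3 bears two methyl groups and H3. The reaction as drawn is `C[N+:4](C)([CH2-:7])[CH2:6][CH:3](C)C>>C[N:4](C)[CH3:7].C[C:3](C)=[CH2:6]`.

As drawn, from left to right, this step is an alpha',beta elimination of a free ammonium ylide over five centres, the ylide carbon taking the beta hydrogen, giving an alkene and a tertiary amine.

Which bonds change? The bond H3-C3 breaks and H3-C7 forms. C6-N4 breaks as well, and C3-C6 rises to a double bond.

What is new in the products? C7 now bears three hydrogens as a methyl group on N4, which is neutral in the tertiary amine `CN(C)C`. C3 and C6 are the alkene carbons of `C=C(C)C`.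

In this class one molecule passes through the saddle point; its barriers here are measured from the reactant at its lowest located minimum, at B3LYP-D3(BJ)/def2-SVP, gas phase, on that level's own geometries and harmonic frequencies. The zero-point energy is the vibrational energy left at absolute zero; the saddle point's share less the starting point's is added to the electronic barrier. This step has an electronic barrier of 5.2 kcal/mol; with zero-point energy it stands at 3.4 kcal/mol: a correction of -1.8 kcal/mol. A median correction of -3.2 kcal/mol comes from 35 counted steps of the class; the range -4.0 kcal/mol to -1.6 kcal/mol covers four of five; the step told here lies inside that range. Take 3.2 kcal/mol off a further step's electronic barrier to estimate its barrier with zero-point energy; of the class's counted steps at least four in five lay within the margin, 1.6 kcal/mol. 5.2 kcal/mol less 3.2 kcal/mol leaves 2.0 kcal/mol; computed: 3.4 kcal/mol; the gap, 1.4 kcal/mol, lies inside the margin.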